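`CC(=O)[C:1](/[CH:9]=[CH:4]\[CH:6]=[CH2:5])=[CH2:2]>>CC(=O)[C:1]1=[CH:9][CH:4]=[CH:6][CH2:5][CH2:2]1`

`FC(F)(F)[C:1](/[CH:9]=[CH:4]\[CH:6]=[CH2:5])=[CH2:2]>>FC(F)(F)[C:1]1=[CH:9][CH:4]=[CH:6][CH2:5][CH2:2]1`

The two reactions drawn here belong to one class: read from left to right, each is a 6 pi electrocyclic ring closure.

The acetyl member and the trifluoromethyl member share one reacting framework: an open chain of six carbon atoms, running C2, C1, C9, C4, C6, C5, with double bonds drawn at C1-C2, C4-C9 and C5-C6. Each reactant is therefore a conjugated triene with a methylene group at either end of the chain. The two ends are joined in the ring closure: C5-C2 forms, and no bond breaks. Along the chain, C1-C2, C4-C9 and C5-C6 each drop to a single bond, while C9-C1 and C6-C4 each rise to a double bond. The one group that differs stands on C1. In the acetyl member it is a carbonyl carbon bearing a methyl group and a doubly bonded oxygen; in the trifluoromethyl member it is a carbon bearing three fluorine atoms. C1 gains no new bond and loses none, but it is bonded directly to C2, which places the group next to an atom that gains a bond. Each product is a cyclohexadiene, a ring of six carbon atoms with two conjugated double bonds, and it carries the group unchanged on a doubly bonded ring carbon. C2 and C5 are the methylene carbons of that ring.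

The geometries come from the gas phase for both media; a gap is called only where it is larger than 1.0 kcal/mol; for either member a barrier is the height above the reactant at its lowest located minimum; the barriers are given in electronic energy, all of them at B3LYP-D3(BJ)/def2-SVP.

In the gas phase the barrier is 22.3 kcal/mol for the acetyl member and 24.0 kcal/mol for the trifluoromethyl member; the gap is 1.7 kcal/mol, and the lower barrier is the acetyl member's.

In a conductor-like polarizable continuum model of toluene one finds a barrier of 22.1 kcal/mol for the acetyl member and of 23.7 kcal/mol for the trifluoromethyl member: the two lie 1.6 kcal/mol apart, and the acetyl member has the lower barrier.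

Set against the gas phase, the conductor-like model of toluene moves the acetyl member's barrier by -0.2 kcal/mol and the trifluoromethyl member's by -0.3 kcal/mol; the gap, the trifluoromethyl member's barrier less the acetyl member's, goes from +1.7 kcal/mol to +1.6 kcal/mol: a move of 0.1 kcal/mol.

Among 108 counted pairs that 88 reactions of the class form, by size, the median move is 0.1 kcal/mol for a barrier and 0.1 kcal/mol for a gap, and eight gaps of ten move by 0.3 kcal/mol or less; the order that is called in the gas phase, in 74 pairs, stands in the conductor-like model of toluene in 70, is turned round in none and is too close to call in 4; the count takes in this pair too.

Turning to a further pair of the class, the gap in the conductor-like model of toluene is estimated as the gap in the gas phase, plus or minus 0.3 kcal/mol in eight cases of ten; a barrier's own median move, 0.1 kcal/mol, does not exceed a gap's 0.1 kcal/mol; none of these numbers says how accurate the continuum model is.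

With 0.1 kcal/mol, the move of this pair's gap lies within the allowance of 0.3 kcal/mol; the order of the two holds, with the acetyl member the lower in the gas phase as in the conductor-like model of toluene.

How often such an estimate holds was counted on some computed cases of the class; for further cases it may hold less often.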